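Exam question: for `COC(=O)c1ccc([C:6]2=[CH:9][C@@H:1]3O[C@H:5]2[CH:7]=[CH:3]3)cc1>>COC(=O)c1ccc(-[c:6]2[cH:9][cH:1]o[cH:5]2)cc1.[CH:3]#[CH:7]`, how high is the barrier, and how many different numbers can that one saddle point carry?

The two bonds to break are C1-C3 and C5-C7. C7-C3 rises to a triple bond and leaves the molecule as the small product. In the remaining ring, C1-C9 rises to a double bond, C6-C5 rises to a double bond, and C9-C6 drops to a single bond. The oxygen stays on C1 and C5, and the aryl ring with its ester group stays on C6. As drawn, from left to right, this step is a retro-Diels-Alder loss of an alkyne from a 7-oxanorbornadiene to a furan.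

Two questions are open. How high does the saddle point stand above the reactant? Which way does that height move from one kind of energy to the next, and from one level to the next?

Unless something else is named, an energy here is an electronic energy at ωB97M-V/def2-TZVP on geometries from B3LYP-D3(BJ)/def2-SVP in the gas phase, and a barrier is counted from the reactant at its lowest located minimum. On this footing the step has a barrier of 41.6 kcal/mol in electronic energy above the reactant at its lowest located minimum at ωB97M-V/def2-TZVP//B3LYP-D3(BJ)/def2-SVP in the gas phase.

The kinds of energy come in turn. Vibration enters with the zero point, and the step then has a barrier of 38.4 kcal/mol in electronic energy with zero-point energy above the reactant at its lowest located minimum at ωB97M-V/def2-TZVP//B3LYP-D3(BJ)/def2-SVP in the gas phase. On the geometry's own footing, going from electronic energy to electronic energy with zero-point energy at B3LYP-D3(BJ)/def2-SVP in the gas phase lowers the barrier, counted from the reactant at its lowest located minimum, by 3.2 kcal/mol. Enthalpy comes next, with a barrier of 39.0 kcal/mol in enthalpy above the reactant at its lowest located minimum at ωB97M-V/def2-TZVP//B3LYP-D3(BJ)/def2-SVP in the gas phase. The matching shift reads like this: going from electronic energy to enthalpy at B3LYP-D3(BJ)/def2-SVP in the gas phase lowers the barrier, counted from the reactant at its lowest located minimum, by 2.6 kcal/mol.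

The free energy of activation is the difference in Gibbs free energy between the saddle point and the reactant, the quantity that enters the rate constant of transition state theory. For this step it comes out as a barrier of 37.9 kcal/mol in free energy (harmonic, 1 atm) above the reactant at its lowest located minimum at ωB97M-V/def2-TZVP//B3LYP-D3(BJ)/def2-SVP in the gas phase. Beside that stands a shift: going from electronic energy to free energy (harmonic, 1 atm) at B3LYP-D3(BJ)/def2-SVP in the gas phase lowers the barrier, counted from the reactant at its lowest located minimum, by 3.8 kcal/mol.

The low modes get their own treatment in the next number, a barrier of 37.9 kcal/mol in free energy (low modes after Grimme, 1 atm) above the reactant at its lowest located minimum at ωB97M-V/def2-TZVP//B3LYP-D3(BJ)/def2-SVP in the gas phase. Its shift is a clause of its own: going from electronic energy to free energy (low modes after Grimme, 1 atm) at B3LYP-D3(BJ)/def2-SVP in the gas phase lowers the barrier, counted from the reactant at its lowest located minimum, by 3.7 kcal/mol.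

A change of standard state gives a barrier of 37.9 kcal/mol in free energy (harmonic, 1 M) above the reactant at its lowest located minimum at ωB97M-V/def2-TZVP//B3LYP-D3(BJ)/def2-SVP in the gas phase. With the low-mode treatment it gives a barrier of 37.9 kcal/mol in free energy (low modes after Grimme, 1 M) above the reactant at its lowest located minimum at ωB97M-V/def2-TZVP//B3LYP-D3(BJ)/def2-SVP in the gas phase. The two shifts follow in turn: going from electronic energy to free energy (harmonic, 1 M) at B3LYP-D3(BJ)/def2-SVP in the gas phase lowers the barrier, counted from the reactant at its lowest located minimum, by 3.8 kcal/mol, and going from electronic energy to free energy (low modes after Grimme, 1 M) at B3LYP-D3(BJ)/def2-SVP in the gas phase lowers the barrier, counted from the reactant at its lowest located minimum, by 3.7 kcal/mol.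

The geometries now stay as they are, and the method of the energy changes. The barrier in electronic energy above the reactant at its lowest located minimum in the gas phase, always with the saddle point and the minima on both sides as optimised at B3LYP-D3(BJ)/def2-SVP, comes to 36.9 kcal/mol at B3LYP-D3(BJ)/def2-SVP, 41.1 kcal/mol at M06-2X/6-31G(d), 41.3 kcal/mol at PBE0-D3(BJ)/def2-TZVP and 41.6 kcal/mol at ωB97M-V/def2-TZVP. Measured against the geometry's own method, going from B3LYP-D3(BJ)/def2-SVP to M06-2X/6-31G(d)//B3LYP-D3(BJ)/def2-SVP, in electronic energy in the gas phase, raises the barrier, counted from the reactant at its lowest located minimum, by 4.2 kcal/mol. Likewise, going from B3LYP-D3(BJ)/def2-SVP to PBE0-D3(BJ)/def2-TZVP//B3LYP-D3(BJ)/def2-SVP, in electronic energy in the gas phase, raises the barrier, counted from the reactant at its lowest located minimum, by 4.5 kcal/mol.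

Where does the step lead?

The step shows an 11.5 kcal/mol reaction energy in electronic energy between the minima at the two ends of the path at B3LYP-D3(BJ)/def2-SVP in the gas phase.

The step shows a 13.2 kcal/mol reaction energy in electronic energy between the minima at the two ends of the path at ωB97M-V/def2-TZVP//B3LYP-D3(BJ)/def2-SVP in the gas phase.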